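`O=[C:6]=[CH:2]Cl.Fc1cc(F)cc([CH:1]=[O:3])c1>>O=[C:6]1[C@@H:2](Cl)[C@@H:1](c2cc(F)cc(F)c2)[O:3]1`

`O=[C:6]=[CH:2]Cl.COC(OC)[CH:1]=[O:3]>>COC(OC)[C@@H:1]1[C@H:2](Cl)[C:6](=O)[O:3]1`

The pair shown is made of two reactions of a single class: from left to right as drawn, a [2+2] cycloaddition of a ketene with a carbonyl compound to a beta-lactone each time.

Same in both reactions: the ketene on the left-hand side, with C6 as its central carbon, carrying the terminal oxygen, and C2 as the carbon carrying chlorine and hydrogen. Its partner on the left is an aldehyde, whose carbon is C1 and whose oxygen is O3. In the 3,5-difluorophenyl member that aldehyde has an aryl ring on C1; in the dimethoxymethyl member it has a carbon bearing two methoxy groups on C1. On the right-hand side each reaction has one molecule, a four-membered ring made of C1, C2, C6 and O3. Two bonds are new there, in both members: C2-C1 forms and C6-O3 forms. Nothing is lost outright, as drawn. C2-C6 drops to a single bond, and C1-O3 drops to a single bond. The one changed group is the substituent on C1. It sits directly on an atom whose bonds change, on both sides: on the aldehyde carbon at left, on the ring carbon between O3 and C2 at right. In the 3,5-difluorophenyl member the two fluorines are further off, on the aryl ring; in the dimethoxymethyl member the two methoxy oxygens are further off, on the carbon attached to C1.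

The same structures, those optimised in the gas phase, are used in both media; two reaction energies within 1.0 kcal/mol of each other are too close to call; otherwise the more negative one is named as the lower; the four reaction energies are electronic energies, computed at B3LYP-D3(BJ)/def2-SVP; for both members the reaction energy is taken between the separate, relaxed molecules of the two sides, right-hand side less left-hand side.

Taken in the gas phase, the reaction energy is -33.3 kcal/mol in the 3,5-difluorophenyl member's case and -40.3 kcal/mol in the dimethoxymethyl member's: a difference of 7.0 kcal/mol, and the dimethoxymethyl member lies lower.

The 3,5-difluorophenyl member's reaction energy in a conductor-like polarizable continuum model of acetonitrile amounts to -34.3 kcal/mol, the dimethoxymethyl member's to -40.8 kcal/mol; the dimethoxymethyl member's reaction energy is the lower of the two, by 6.5 kcal/mol.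

Subtracting the 3,5-difluorophenyl member's reaction energy from the dimethoxymethyl member's gives the energy of a formal exchange: the dimethoxymethyl member's reaction forwards, the 3,5-difluorophenyl member's backwards.

The 3,5-difluorophenyl member's reaction energy shifts by -1.0 kcal/mol between the gas phase and the conductor-like model of acetonitrile; the dimethoxymethyl member's shifts by -0.5 kcal/mol: the difference goes from -7.0 kcal/mol to -6.5 kcal/mol, a change of 0.5 kcal/mol.

From 357 reactions of this class 461 pairs were formed and counted: this change of medium shifts a reaction energy by 0.5 kcal/mol and the difference within a pair by 0.3 kcal/mol, median sizes; in eight pairs out of ten the difference changes by at most 0.8 kcal/mol; for the 393 pairs that can be ranked in the gas phase, the ranking in the conductor-like model of acetonitrile is the same in 383, reversed in none and too close to call in 10; this pair is part of that count.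

If a further pair from the class is to be judged, the difference in the gas phase is kept as the estimate in the conductor-like model of acetonitrile, with 0.8 kcal/mol either way covering eight cases out of ten; the lower member stays the lower in 383 of 393 pairs that can be ranked; for a single reaction energy the median shift is 0.5 kcal/mol, above the difference's 0.3 kcal/mol yet under two times that; the accuracy of the continuum model is not what these counts test.

The rule, applied to this pair, misses by 0.5 kcal/mol, within the 0.8 kcal/mol allowed; and the dimethoxymethyl member keeps the lower reaction energy from the gas phase to the conductor-like model of acetonitrile.

How often such an estimate holds was counted on some computed cases of the class; for further cases it may hold less often.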